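What the forecaster could see were the structures, the bonds that change, the level, the medium and the question asked; what it could not see was any number of the calculation. The reaction as drawn is `[CH:2]#[N+:9][S-:7].CC(=O)O[C:6]1=[CH:3]CCC1>>CC(=O)O[C@:6]12CCC[C@H:3]1[S:7][N:9]=[CH:2]2`.

The step drawn here, read from left to right, is a 1,3-dipolar cycloaddition of a nitrile sulfide to an alkene. Partner A is `[CH:2]#[N+:9][S-:7]`, which bears C2, S7 and N9, and partner B is `CC(=O)O[C:6]1=[CH:3]CCC1`, which bears C3 and C6.

In partner A the terminal carbon C2 carries one hydrogen and is triple-bonded to N9. N9 bears a formal positive charge, and S7, bound to N9, bears a formal negative one. Partner B is built on a five-membered carbocycle. Its double bond joins C6, which bears the acetoxy group, to C3, which bears one hydrogen. The drawing settles which atoms meet: C2 reaches C6 and S7 reaches C3. Two bonds form, C2-C6 and S7-C3, and no bond breaks. C6-C3 drops to a single bond, and the product shows C2 double-bonded to N9. The new ring contains C2, N9, S7, C3 and C6. The acetoxy group stays on C6, whose neighbours in the product are the acetoxy oxygen, C2, C3 and a ring methylene. The product as drawn holds two fused five-membered rings, one of them with a sulfur and a nitrogen in it.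

The forecaster reasoned that the acetoxy group would make C3 the nucleophilic end of the double bond and C6 the electron-poor end. The forecaster judged C2 to be the electrophilic end of the dipole and S7 the softer, nucleophilic end. The pairing of C2 with C6 and of S7 with C3 would then be the electronically less matched one. The forecaster also reasoned that C2 would have to approach the substituted carbon C6 and build a quaternary centre beside the ester group. Both effects were expected to push the barrier up. The forecaster assumed long bonds for sulfur and expected S7-C3 to exceed C2-C6 in distance at the saddle point. The forecaster pictured both bonds as partly built and the ring as still wide open. A central transition state was expected from that picture.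

Now the calculation. What follows is electronic energy at ωB97M-V/def2-TZVP on geometries from B3LYP-D3(BJ)/def2-SVP in the gas phase wherever nothing else is named, with each barrier counted from the separated molecules. For the course of the reaction, the calculation has this to say: the path runs in one stage.

How high is the barrier? With the saddle point and the minima on both sides kept as optimised at B3LYP-D3(BJ)/def2-SVP, the barrier in electronic energy above the separated molecules in the gas phase comes to 4.3 kcal/mol at B3LYP-D3(BJ)/def2-SVP, 3.7 kcal/mol at B3LYP-D3(BJ)/6-31G(d), 8.2 kcal/mol at M06-2X/6-311+G(d,p), 10.1 kcal/mol at M06-2X/def2-TZVP and 8.8 kcal/mol at ωB97M-V/def2-TZVP. The blind forecast of 16.0 kcal/mol for the barrier in electronic energy above the separated molecules at ωB97M-V/def2-TZVP//B3LYP-D3(BJ)/def2-SVP in the gas phase lies 7.2 kcal/mol over the calculated value.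

Across the whole step the calculation arrives at a reaction energy in electronic energy between the separate, relaxed molecules of the two sides at ωB97M-V/def2-TZVP//B3LYP-D3(BJ)/def2-SVP in the gas phase that comes to -55.7 kcal/mol.

What does a continuum medium do to this barrier? Going from the gas phase to the SMD (solvation model based on density) continuum model of toluene at B3LYP-D3(BJ)/def2-SVP, in electronic energy, raises the barrier, counted from the separated molecules, by 2.5 kcal/mol. Going from the gas phase to the SMD (solvation model based on density) continuum model of acetonitrile at B3LYP-D3(BJ)/def2-SVP, in electronic energy, raises the barrier, counted from the separated molecules, by 3.8 kcal/mol.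

Which pairing of frontier orbitals lies closer in energy? Partner A has the HOMO of partner A at -6.3 eV at B3LYP-D3(BJ)/def2-SVP and the LUMO of partner A at -0.7 eV at B3LYP-D3(BJ)/def2-SVP. Partner B has the HOMO of partner B at -6.4 eV at B3LYP-D3(BJ)/def2-SVP and the LUMO of partner B at -0.2 eV at B3LYP-D3(BJ)/def2-SVP. The gap from the HOMO of partner A to the LUMO of partner B at B3LYP-D3(BJ)/def2-SVP, 6.0 eV, is larger than the gap from the HOMO of partner B to the LUMO of partner A at B3LYP-D3(BJ)/def2-SVP, 5.7 eV.

Reaching the saddle geometry has a price for each partner. The electronic distortion energy of partner A at B3LYP-D3(BJ)/def2-SVP in the gas phase, 14.4 kcal/mol, is larger than that of partner B, 8.5 kcal/mol. Against these costs stands an electronic interaction energy of -18.7 kcal/mol between the two distorted partners at the transition state at B3LYP-D3(BJ)/def2-SVP in the gas phase.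

The geometry of the saddle point comes next, one forming bond at a time. The optimised structure has a C2-C6 distance of 2.23 Å at the transition state. The forecast of 2.25 Å for C2-C6 is 0.02 Å longer than the calculated value and counts as a hit. The sulfur end of the new ring stands at an S7-C3 distance of 2.78 Å. The forecast of 2.45 Å for S7-C3 is 0.33 Å shorter than the calculated value. The path ends with a C2-C6 distance of 1.52 Å at the product end of the path and an S7-C3 distance of 1.85 Å.

The remaining question concerns the bonds themselves. The bond orders are of Wiberg's kind, in the IAO basis, at B3LYP-D3(BJ)/def2-SVP. The two bonds present in the partners from the start show a bond order of 2.24 for C2-N9 at the transition state and a bond order of 1.54 for C6-C3. For the two forming bonds, the bond order of C2-C6 at the transition state, 0.29, and that of S7-C3, 0.25, are about the same.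

How far have they come? C2-C6 has covered 29% of the way to its product bond order at the transition state, and S7-C3 has covered 27% of the way to its product bond order. Their balance is expressed by a synchronicity of 0.95 at the transition state. On average the two forming bonds stand at 28% of their change in bond order at the transition state. The blind forecast that the transition state would be central does not hold: the transition state is early.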